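A careful reader asks what is actually on the table before asking what happens. The forecaster could see the structures, the bonds that change, the level and the medium. It could see no energy, no distance and no bond order. The step as drawn is `C=C/[CH:3]=[C:7](c1ccccn1)\[CH:8]=[CH:9]/[CH3:1]>>C=C[CH2:3]/[C:7](c1ccccn1)=[CH:8]\[CH:9]=[CH2:1]`.

What can be read off this drawing without any calculation? C1 is a methyl carbon at one end of the chain and carries H1. C1 is attached to C9, C9 is doubly bonded to C8, C8 is attached to C7, and C7 is doubly bonded to C3. C3 carries a vinyl group and C7 carries a pyridyl ring. The bond H1-C1 breaks and the bond H1-C3 forms. Reading the two sides against each other, C1-C9 rises to a double bond and C8-C7 rises to a double bond. C9-C8 drops to a single bond and C7-C3 drops to a single bond. As drawn, from left to right, this step is a [1,5]-sigmatropic hydrogen shift.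

What would somebody make of this with the structures alone? The forecaster reasoned that H1 would have to be shared between two carbons while the chain bends into a cycle. It concluded that this cost should set the barrier, and it guessed a figure for it. It judged that the pyridyl ring on C7 would be mostly a spectator. The forecaster expected the vinyl group on C3 to give up its conjugation with the chain in the product. It reasoned that the step would be slightly uphill. The forecaster concluded that the transition state should be central. The bond to C1 should be a little longer there than the bond to C3, and the forecaster guessed a length for each.

Those are claims, and each needs a number before it is worth anything. What has to be known about the energy? Energies are given in electronic energy at ωB97M-V/def2-TZVP//B3LYP-D3(BJ)/def2-SVP in the gas phase and a barrier is counted from the reactant at its lowest located minimum, unless something else is named. Between the two ends of the step stands a 4.0 kcal/mol reaction energy between the reactant and the product, each at its lowest located minimum, in electronic energy at ωB97M-V/def2-TZVP//B3LYP-D3(BJ)/def2-SVP in the gas phase. How high is the saddle between them, and does the answer hang on one functional? On the geometries optimised at B3LYP-D3(BJ)/def2-SVP, the saddle point's and those of the minima on both sides, the barrier in electronic energy above the reactant at its lowest located minimum in the gas phase comes to 38.3 kcal/mol at B3LYP-D3(BJ)/def2-SVP, 39.7 kcal/mol at B3LYP-D3(BJ)/def2-TZVP, 41.8 kcal/mol at M06-2X/6-31G(d), 41.7 kcal/mol at ωB97X-D/def2-TZVP and 42.0 kcal/mol at ωB97M-V/def2-TZVP. The blind forecast of 33.0 kcal/mol for the barrier in electronic energy above the reactant at its lowest located minimum at ωB97M-V/def2-TZVP//B3LYP-D3(BJ)/def2-SVP in the gas phase proved 9.0 kcal/mol too low. Does the surrounding medium move this figure? Going from the gas phase to the SMD (solvation model based on density) continuum model of acetonitrile at B3LYP-D3(BJ)/def2-SVP, in electronic energy, moves the barrier, counted from the reactant at its lowest located minimum, by 0.2 kcal/mol: the two values count as about the same. For the other medium, going from the gas phase to the SMD (solvation model based on density) continuum model of toluene at B3LYP-D3(BJ)/def2-SVP, in electronic energy, moves the barrier, counted from the reactant at its lowest located minimum, by 0.2 kcal/mol: the two values count as about the same.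

Is the saddle a genuine one, and does anything stop on the way across it? The optimised structure has a single imaginary frequency of 1537i cm-1. The path has a single stage.

Now the geometry, one bond at a time. The carbon that gives up the hydrogen begins with an H1-C1 distance of 1.10 Å at the reactant end of the path. The calculation then has an H1-C1 distance of 1.41 Å at the transition state. The forecast of 1.42 Å for H1-C1 proved 0.01 Å too long, which counts as a hit. On the receiving side, the saddle structure shows an H1-C3 distance of 1.46 Å. The forecast of 1.39 Å for H1-C3 proved 0.07 Å too short, which counts as a hit. H1-C1 at the transition state, 1.41 Å, is shorter than H1-C3, 1.46 Å. The path ends with an H1-C3 distance of 1.10 Å at the product end of the path.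

Distances alone leave the electrons unaccounted for, so bond orders and charges come next. The bond orders are of Wiberg's kind, in the IAO basis and the charges are IAO charges, at B3LYP-D3(BJ)/def2-SVP. The migrating hydrogen is bound through H1-C3 with a bond order of 0.43 at the transition state and H1-C1 with a bond order of 0.47. Along the chain stand C1-C9 with a bond order of 1.40 and C8-C7 with a bond order of 1.44. Beside them stand C9-C8 with a bond order of 1.42 and C7-C3 with a bond order of 1.25.

Does charge travel with the hydrogen? H1 starts with a charge of 0.14 e on H1 at the reactant end of the path and then has a charge of 0.14 e on H1 at the transition state. C1 goes from a charge of -0.39 e on C1 at the reactant end of the path to a charge of -0.34 e on C1 at the transition state. C3 goes from a charge of -0.15 e on C3 at the reactant end of the path to a charge of -0.21 e on C3 at the transition state.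

One question remains: where on the path does the saddle stand? H1-C3 stands at 46% of its change in bond order, and H1-C1 stands at 51% of its change in bond order. The two forming and breaking bonds have made 48% of their change in bond order on average. The blind forecast that the transition state would be central holds: the transition state is central.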